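The forecaster had the drawn reaction, the list of bonds that change, the level and the medium in front of it, and no number from the calculation: no energy, no length, no bond order. The step it saw was this: `FC(F)(F)[C@H:3]([CH2:7][CH:9]=[CH2:5])[C:2](C(F)(F)F)=[CH2:1]>>FC(F)(F)/[CH:3]=[C:2](\C(F)(F)F)[CH2:1][CH2:5][CH:9]=[CH2:7]`. As drawn, from left to right, this step is a Cope rearrangement.

Read the left side as a chemist reads a drawing. C1 is a methylene end, double-bonded to C2, and C2 carries one trifluoromethyl group. C2 is joined to C3, which holds a hydrogen and the second trifluoromethyl group. From C3 the chain runs to C7, then to C9, and C9 is double-bonded to the methylene end C5. That makes six carbons in a row with a double bond at each end. C7-C3 breaks and C5-C1 forms. C3-C2 rises to a double bond while C2-C1 drops to a single bond. C9-C7 rises to a double bond while C5-C9 drops to a single bond. In the product both trifluoromethyl groups stand on the one double bond between C2 and C3, and a terminal double bond remains between C9 and C7. What a drawing cannot tell is how high the barrier is, how long the two changing bonds are at the transition state, and where on the path that transition state lies.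

The forecaster reasoned from the chair barrier of the unsubstituted parent. It expected the trifluoromethyl group on C2 to trim that figure a little. The forecaster argued that the same group should tighten the ring. The forecaster thought that the trifluoromethyl group on C3 should help C7-C3 stretch and weaken. It expected the forming bond C5-C1 to be the longer of the two at the transition state. The forecaster reasoned that the alkene carrying both trifluoromethyl groups should make the product somewhat more stable than the reactant. It concluded that such a downhill step should have an early transition state.

Now to the optimised transition state, beginning with the bond being made. The new bond ends up as C5-C1 at 1.55 Å at the product end of the path, and the saddle point has C5-C1 at 2.03 Å at the transition state. The forecast of 2.15 Å for C5-C1 was 0.12 Å too long, which counts as a hit. The bond being broken begins as C7-C3 at 1.55 Å at the reactant end of the path, and the saddle point has C7-C3 at 2.06 Å at the transition state. The forecast of 2.00 Å for C7-C3 was 0.06 Å too short, which counts as a hit. C5-C1 at the transition state, 2.03 Å, and C7-C3, 2.06 Å, are about the same.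

Lengths alone say little about how far the electrons have moved, so bond orders come next. By bond order is meant the Wiberg bond order in the IAO basis, by charge the IAO charge, at B3LYP-D3(BJ)/def2-SVP. The saddle point carries C5-C1 with a bond order of 0.50 at the transition state, beside C7-C3 with a bond order of 0.49. On the side of C9 the calculation has C9-C7 with a bond order of 1.42 and C5-C9 with a bond order of 1.42. On the side of C2 it has C3-C2 with a bond order of 1.36 and C2-C1 with a bond order of 1.39. The ends of the new bond can be checked for charge as well, with a charge of -0.28 e on C5 at the reactant end of the path against a charge of -0.25 e on C5 at the transition state. The other end has a charge of -0.25 e on C1 at the reactant end of the path against a charge of -0.24 e on C1 at the transition state. How far have the two main bonds come? C5-C1 has covered 51% of the way to its product bond order, and C7-C3 has covered 50% of the way to its product bond order. On average the two forming and breaking bonds stand at 51% of their change in bond order, alongside a synchronicity of 0.98 at the transition state. The blind forecast that the transition state would be early does not hold: this is a central transition state.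

The path runs in one stage. Its height is the remaining question, and the one that decides how much heat a chemist has to think about. For what comes now, unless something else is named, barriers are counted from the reactant at its lowest located minimum and given in free energy (harmonic, 1 atm), in the gas phase, at B3LYP-D3(BJ)/def2-TZVP//B3LYP-D3(BJ)/def2-SVP. Solvent comes in next. Going from the gas phase to a conductor-like polarizable continuum model of toluene at B3LYP-D3(BJ)/def2-SVP, in electronic energy, moves the barrier, counted from the reactant at its lowest located minimum, by 0.3 kcal/mol: the two values count as about the same. Going from the gas phase to the SMD (solvation model based on density) continuum model of toluene at B3LYP-D3(BJ)/def2-SVP, in electronic energy, lowers the barrier, counted from the reactant at its lowest located minimum, by 1.1 kcal/mol. Going from the gas phase to a conductor-like polarizable continuum model of acetonitrile at B3LYP-D3(BJ)/def2-SVP, in electronic energy, moves the barrier, counted from the reactant at its lowest located minimum, by 0.7 kcal/mol: the two values count as about the same. Going from the gas phase to the SMD (solvation model based on density) continuum model of acetonitrile at B3LYP-D3(BJ)/def2-SVP, in electronic energy, lowers the barrier, counted from the reactant at its lowest located minimum, by 1.4 kcal/mol. Then comes the choice of method. One set of structures, the saddle point and the minima on both sides as optimised at B3LYP-D3(BJ)/def2-SVP, gives a barrier in free energy (harmonic, 1 atm) above the reactant at its lowest located minimum in the gas phase of 32.2 kcal/mol at B3LYP-D3(BJ)/def2-SVP, 30.7 kcal/mol at B3LYP-D3(BJ)/6-31G(d), 34.0 kcal/mol at M06-2X/6-31G(d), 36.1 kcal/mol at M06-2X/def2-TZVP and 33.0 kcal/mol at B3LYP-D3(BJ)/def2-TZVP. The blind forecast of 30.0 kcal/mol for the barrier in free energy (harmonic, 1 atm) above the reactant at its lowest located minimum at B3LYP-D3(BJ)/def2-TZVP//B3LYP-D3(BJ)/def2-SVP in the gas phase was 3.0 kcal/mol too low.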